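`C=C(C)[C:2](=O)[C:1](=[O:4])[NH:7]O`

Which bonds have to be made and which broken among N7, C2, C1 and O4? Read them off the step as drawn: `C=C(C)[C:2](=O)[C:1](=[O:4])[NH:7]O>>[O+:4]#[C-:1].C=C(C)[C:2](=O)[NH:7]O`. The class of this step gathers steps that start from one molecule, drawn from a public data set and recomputed at one level, in each of which, as here, a carbon-nitrogen bond forms, a carbon-carbon bond breaks, a carbon-nitrogen bond breaks and a carbon-oxygen double bond becomes a triple bond. Of a structure only the changing bonds, and which of them have an atom in common, decide on membership; 10 non-hydrogen atoms is the largest member's size.

You start from one open-chain molecule, `C=C(C)[C:2](=O)[C:1](=[O:4])[NH:7]O`, in which two carbonyl carbons are joined to each other. C2 is a ketone carbon: it carries its oxygen, C1 and an alkenyl group, whose attached carbon bears a methyl group and a methylene end. C1 is an amide carbon: it bears O4 through a double bond, and it bears N7. And what sits on N7? One hydrogen and a hydroxyl group. Now the changes. N7-C2 forms. C2-C1 breaks, N7-C1 breaks, and C1-O4 becomes a triple bond. How many molecules do you have at the end? Two. C1 and O4 make up carbon monoxide, `[C-:1]#[O+:4]`, with a formal negative charge on C1 and a formal positive charge on O4. The other product, `C=C(C)[C:2](=O)[NH:7]O`, has the new bond between N7 and C2: C2 is now an amide carbon, and N7 bears C2, its hydrogen and its hydroxyl group. At the saddle point, three of the labelled atoms, N7, C2 and C1, form a ring, and O4 lies outside it.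

The two barriers told here count from the minimum at the reactant end of the path; in this class one molecule passes through the saddle point; all at B3LYP-D3(BJ)/def2-SVP in the gas phase, the geometries and harmonic frequencies too. No vibration is ever at rest; what all of them keep at absolute zero is the zero-point energy, and its change enters the barrier. This step's barrier is 70.1 kcal/mol in electronic energy and 67.7 kcal/mol with zero-point energy: a correction of -2.4 kcal/mol. Among 61 steps of this class the correction runs from -3.6 kcal/mol to -2.3 kcal/mol in four cases of five, with -3.0 kcal/mol as its median; the step told here lies inside that range. The rule to carry over: electronic barrier less 3.0 kcal/mol gives the barrier with zero-point energy, within 0.7 kcal/mol for at least four in five counted steps. Checked on this step itself: 67.1 kcal/mol from the rule, 67.7 kcal/mol from the calculation, a distance of 0.6 kcal/mol, inside the margin.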